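Let us start with the groups around the reacting atoms, and write the step on the board as `c1(cc2nccc(c2cc1)NCCNCc1n([c:1]c(c(c1)=O)OC[CH:6]=[CH2:4])C1CC1)Cl>>C1(n2c(cc(=O)c3OC[CH:6][CH2:4][c:1]23)CNCCNc2c3c(cc(cc3)Cl)ncc2)CC1`. C1 sits in the ring between the ring nitrogen, which carries a cyclopropyl group, and the ring carbon that carries the ether oxygen. That oxygen bears a methylene, then comes C6, joined by a double bond to the terminal carbon C4. As drawn, C1 has no substituent and bears the unpaired electron. One bond forms, C4-C1, and C4-C6 falls to a single bond, leaving the unpaired electron on C6 in the product.

What happens here is a closure of a six-membered ring by an aryl radical at an allyl group.

The forecaster reasoned that the step should be strongly exothermic because the radical at C1 should be very reactive. It reasoned that this should mean an early transition state and an intrinsically small barrier. The forecaster expected the short tether to add a cost to that barrier. It expected a long forming bond at the saddle point because that state should be early.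

Take the reactant: the optimised structure shows a C4-C6 distance of 1.32 Å at the reactant end of the path. Now we turn to the transition state, and the computation finds a C4-C1 length of 2.32 Å at the transition state and a C4-C6 distance of 1.35 Å at the saddle. As to the new bond, the guess of 2.31 Å for C4-C1 was 0.01 Å too short. Over on the product side we find C4-C1 at 1.51 Å at the end of the path and a C4-C6 distance of 1.48 Å at the path's product end.

How high is the climb? Both energies and geometries were obtained with OrbMol v2 (a neural network potential). Values are gas-phase electronic energy, counted from the minimum at the start of the path. For this step we get a barrier that comes to 10.1 kcal/mol. The blind forecast of 8.0 kcal/mol for the barrier was 2.1 kcal/mol too low. And where does the step finish? Next comes a reaction energy of -33.4 kcal/mol between the minima at either end. The path started from a single initial conformer. The potential mimics ωB97M-V with def2-TZVPD.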